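`COC(=O)C[C:5]1([C:6](=[O:3])[N-:1][O:2][C:9](C)=O)CCC1`

The starting anion holds a four-membered carbon ring. One ring carbon, C5, carries two groups besides its ring neighbours: a methylene with the ester group on it, and the carbonyl carbon C6. C6 also holds O3 and the negatively charged nitrogen N1. N1 is tied to O2, and O2 carries the acetyl carbon C9. Here is the step as drawn: `COC(=O)C[C:5]1([C:6](=[O:3])[N-:1][O:2][C:9](C)=O)CCC1>>COC(=O)C[C:5]1([N:1]=[C:6]=[O:3])CCC1.C[C:9](=O)[O-:2]`. Comparing the two sides atom by atom, C5-N1 forms, and C5-C6 and N1-O2 break. C6-N1 rises to a double bond. The ring and the ester group stand unchanged on the right, and the negative charge now sits on O2 in the departing carboxylate.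

The step drawn here, read from left to right, is a Lossen rearrangement of an O-acyl hydroxamate anion to an isocyanate and a carboxylate ion.

Three questions come up for anyone planning around this step. How high is the saddle point between the two ends? Does that figure stay the same from one kind of energy to the next? How much energy separates the two ends of the path?

Before any figure, the terms of the count: here the level is ωB97M-V/def2-TZVP//B3LYP-D3(BJ)/ma-def2-SVP (with p functions on hydrogen) in a conductor-like polarizable continuum model of water, energies are told in electronic energy and a barrier is measured from the minimum at the reactant end of the path, save where something else is named; the geometries were optimised in that medium too. Starting from the bare electronic energy, the step has a 30.7 kcal/mol barrier above the minimum at the reactant end of the path, in electronic energy at ωB97M-V/def2-TZVP//B3LYP-D3(BJ)/ma-def2-SVP (with p functions on hydrogen) in a conductor-like polarizable continuum model of water. Next along the line comes a 27.8 kcal/mol barrier above the minimum at the reactant end of the path, in electronic energy with zero-point energy at ωB97M-V/def2-TZVP//B3LYP-D3(BJ)/ma-def2-SVP (with p functions on hydrogen) in a conductor-like polarizable continuum model of water. Then comes a 28.5 kcal/mol barrier above the minimum at the reactant end of the path, in enthalpy at ωB97M-V/def2-TZVP//B3LYP-D3(BJ)/ma-def2-SVP (with p functions on hydrogen) in a conductor-like polarizable continuum model of water. The free-energy entry is a 26.4 kcal/mol barrier above the minimum at the reactant end of the path, in free energy (harmonic, 1 atm) at ωB97M-V/def2-TZVP//B3LYP-D3(BJ)/ma-def2-SVP (with p functions on hydrogen) in a conductor-like polarizable continuum model of water. The low modes get their own treatment in a 27.0 kcal/mol barrier above the minimum at the reactant end of the path, in free energy (low modes after Grimme, 1 atm) at ωB97M-V/def2-TZVP//B3LYP-D3(BJ)/ma-def2-SVP (with p functions on hydrogen) in a conductor-like polarizable continuum model of water.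

The standard state of a free energy for dissolved species is the reference concentration or pressure at which every species is taken to stand when the figure is quoted. Switching that reference gives a 26.4 kcal/mol barrier above the minimum at the reactant end of the path, in free energy (harmonic, 1 M) at ωB97M-V/def2-TZVP//B3LYP-D3(BJ)/ma-def2-SVP (with p functions on hydrogen) in a conductor-like polarizable continuum model of water. The low-mode version becomes a 27.0 kcal/mol barrier above the minimum at the reactant end of the path, in free energy (low modes after Grimme, 1 M) at ωB97M-V/def2-TZVP//B3LYP-D3(BJ)/ma-def2-SVP (with p functions on hydrogen) in a conductor-like polarizable continuum model of water.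

Now for where the step leads. The step shows a -32.1 kcal/mol reaction energy between the minima at the two ends of the path, in electronic energy at ωB97M-V/def2-TZVP//B3LYP-D3(BJ)/ma-def2-SVP (with p functions on hydrogen) in a conductor-like polarizable continuum model of water. It also shows a -37.3 kcal/mol reaction energy between the minima at the two ends of the path, in electronic energy at B3LYP-D3(BJ)/ma-def2-SVP (with p functions on hydrogen) in a conductor-like polarizable continuum model of water.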